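`Br[C:8]#[N+:5][O-:4].CC(C)/[CH:3]=[CH:1]/[N+](=O)[O-]`

Student: When the nitrile oxide meets the nitroalkene, where on the path does the energy peak, and what are the two new bonds doing there?

Start with the ring in which everything happens. It has five atoms: C8, N5 and O4 from one molecule, C3 and C1 from the other. The three-atom partner is `Br[C:8]#[N+:5][O-:4]`, a chain in which a bromine sits on C8, the nitrogen N5 carries a formal positive charge and the oxygen O4 a formal negative one. The two-atom partner is `CC(C)/[CH:3]=[CH:1]/[N+](=O)[O-]`, an alkene with an isopropyl group on C3 and a nitro group on C1. The product is `CC(C)[C@@H:3]1[O:4][N:5]=[C:8](Br)[C@H:1]1[N+](=O)[O-]`, a ring of five atoms as drawn, in which the bromine is still on C8 and the nitro group still on C1.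

Reading the two sides against each other gives the list of changes. C8-C1 forms, and O4-C3 forms; these two new bonds close the ring. C8-N5 drops from a triple bond to a double bond, and C1-C3 drops to a single bond. The whole reaction is `Br[C:8]#[N+:5][O-:4].CC(C)/[CH:3]=[CH:1]/[N+](=O)[O-]>>CC(C)[C@@H:3]1[O:4][N:5]=[C:8](Br)[C@H:1]1[N+](=O)[O-]`.

That leaves your questions open, and a few others with them. How many stages does the path have? Where along the bond changes does the transition state lie? How long are the two new bonds there, and has one of them come further than the other? How high is the barrier?

Two conventions are needed to walk along the path. On bonding, the charges are IAO charges and the bond orders are of Wiberg's kind, in the IAO basis. On energies, energies are given in electronic energy at B3LYP-D3(BJ)/def2-SVP in the gas phase, unless something else is named, and a barrier is counted from the complex of the two partners.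

On the shape of the profile, the path has a single stage. There is then just one summit to look for, and the things to look at on it are the two gaps that must close, the one between C8 and C1 and the one between O4 and C3. The computed path locates it as follows: at 33% of the stretch of the path in which the bonds change the electronic energy at B3LYP-D3(BJ)/def2-SVP in the gas phase is 12.3 kcal/mol above the complex of the two partners, with C8-C1 at 2.27 Å (bond order 0.25), O4-C3 at 2.29 Å (0.23). As for its position, judged by how far the bond changes have come, the transition state is early. Comparing the two new bonds at this place, C8-C1 and O4-C3 are about equally far along at the transition state.

The height of this summit is your barrier. The optimised structures yield a barrier of 12.3 kcal/mol in electronic energy above the complex of the two partners at B3LYP-D3(BJ)/def2-SVP in the gas phase. On the same geometries, a second functional with a bigger basis set yields a barrier of 15.1 kcal/mol in electronic energy above the complex of the two partners at ωB97M-V/def2-TZVP//B3LYP-D3(BJ)/def2-SVP in the gas phase.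

Now go on past the summit to the product end of the stretch. Look again at the same two distances and their bond orders, and at where the energy stands against the complex you started from: at 97% of the stretch of the path in which the bonds change the electronic energy at B3LYP-D3(BJ)/def2-SVP in the gas phase is 29.4 kcal/mol below the complex of the two partners, with C8-C1 at 1.56 Å (bond order 0.95), O4-C3 at 1.64 Å (0.82).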